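Bonds to settle in `C[BH-:6](C)[O+:5]=[C:8](C1CC1)C1CC1>>C[B:6](C)[O:5][CH:8](C1CC1)C1CC1`: H6-C8 is the one to make, B6-H6 the one to break.

The step drawn here, read from left to right, is a hydride shift from boron to carbon in the Lewis adduct of a borane and a carbonyl compound.

The reactant side holds one molecule, the adduct of dimethylborane and dicyclopropyl ketone. Its boron, B6, carries two methyl groups and H6, four neighbours in all, and bears the formal negative charge. Its oxygen, O5, bears the formal positive charge and has a single bond to B6 and a double bond to C8. C8 is the carbonyl carbon of the ketone: it has three neighbours, O5 and one carbon from each of two cyclopropyl rings, and it carries no hydrogen.

The product side also holds one molecule, an ester of dimethylborinic acid and dicyclopropylmethanol. Here the former H6 is bonded to C8, and C8 has four neighbours. The B6-H6 bond is lost, and B6 has three neighbours. C8-O5 drops to a single bond, and O5 has two single bonds. Neither B6 nor O5 bears a formal charge on this side, and the product is drawn with no charges anywhere. The charge pair of the adduct has no counterpart in the drawing of the ester.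

The two reaction energies told here are taken between the reactant and the product, each at its lowest located minimum, as the product side's energy less the reactant side's; the geometries, the harmonic frequencies and the energies all come from one level, B3LYP-D3(BJ)/def2-SVP in the gas phase; in this class one molecule becomes another. This step has an electronic reaction energy of -34.1 kcal/mol; with zero-point energy it stands at -32.5 kcal/mol: a correction of +1.6 kcal/mol. Zero-point energy is what vibrations hold even at absolute zero; no molecule is gained or lost here, so the correction reflects stiffer or softer vibrations, not more or fewer of them. Over all 14,077 computed steps in which one molecule becomes another, whatever their class, none larger than 26 non-hydrogen atoms, the corrections have their median at 0.0 kcal/mol; -0.9 kcal/mol to +1.8 kcal/mol holds four in five; for any such step of a class not counted here the electronic reaction energy stands as the estimate; margin 1.8 kcal/mol. Narrowed to this class (253 counted steps) the median correction is +2.6 kcal/mol and four in five fall between +2.1 kcal/mol and +2.8 kcal/mol; this step lies under that range. The finer rule puts the reaction energy with zero-point energy of a further step of the class at its electronic reaction energy plus 2.6 kcal/mol, margin 0.5 kcal/mol, as far as that range reaches from the median; such a margin covers the correction alone and says nothing of how accurate either reaction energy is. On this step the coarser rule adds nothing: -34.1 kcal/mol against -32.5 kcal/mol computed, 1.6 kcal/mol apart, inside the coarser rule's margin of 1.8 kcal/mol. The class's rule, worked likewise: -34.1 kcal/mol plus 2.6 kcal/mol gives -31.5 kcal/mol, 1.0 kcal/mol from the computed -32.5 kcal/mol, outside the class's margin of 0.5 kcal/mol; here the class's rule comes nearer.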